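The bonds to make and break come straight off the drawing: `C[O:4][C:9]1(N)C[N:6](C)[CH:1]1C>>C[O:4][CH:1](C)[C:9]1(N)C[N:6]1C`. Sorted by what happens to the bonds, this step stands with steps that start from one molecule, from two public data sets, recomputed alike, in which likewise a carbon-nitrogen bond forms, a carbon-oxygen bond forms, a carbon-nitrogen bond breaks and a carbon-oxygen bond breaks. For the class it counts which bonds change and which of them share an atom, nothing else in the molecule; no member has more than 10 non-hydrogen atoms. C9-N6 and C1-O4 are the two bonds to make; C9-O4 and C1-N6 are the two to break. The starting material is an azetidine, a saturated four-membered ring made of C9, a methylene carbon, N6 and C1. C9 has no hydrogen: it bears an amino group and the methoxy oxygen O4, and its ring neighbours are the methylene carbon and C1. N6 is a tertiary amine nitrogen with a methyl group, and its ring neighbours are the methylene carbon and C1. C1 carries one hydrogen and a methyl group, and O4 has a methyl group as its other partner. Nothing in the drawing carries a formal charge. At the saddle point the reacting atoms C9, N6, C1 and O4 form a ring of four atoms. The product is an aziridine, and its new three-membered ring is made of C9, N6 and the methylene carbon. C1 now stands outside the ring as a side-chain carbon on C9, and it bears the methoxy oxygen O4. Geometries from B3LYP-D3(BJ)/def2-SVP; on them electronic energies in the gas phase, barriers from the minimum at the reactant end of the path. At M06-2X/def2-TZVP this step's barrier is 82.6 kcal/mol, at ωB97M-V/def2-TZVP 79.9 kcal/mol: a move by -2.7 kcal/mol. The 107 steps of its class computed alike show -2.1 kcal/mol in the median for that change, eight of ten between -3.6 kcal/mol and -0.8 kcal/mol: this step lies inside that span. What to allow for on a next step of this class computed alike: 1.5 kcal/mol around the barrier at M06-2X/def2-TZVP with the class's median added, as in eight of ten or more of these steps. This step itself: 82.6 kcal/mol at M06-2X/def2-TZVP against 79.9 kcal/mol at ωB97M-V/def2-TZVP, 2.7 kcal/mol apart; with the median added 80.5 kcal/mol, 0.6 kcal/mol apart: within the allowance. This step is one of the 107 steps counted.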